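`C[C:5]#[C:7][N:1](C)[C:6](N)=O`

Notes to self on the acyl shift pair. The ring in which the bonds change has four atoms: N1, C7, C5 and C6. In `C[C:5]#[C:7][N:1](C)[C:6](N)=O` the carbonyl carbon C6 hangs on N1, and N1 is joined to C7 of the triple bond, whose other end is C5. For the product `C[C:5](=[C:7]=[N:1]C)[C:6](N)=O` the bond N1-C6 breaks and the bond C6-C5 forms. As drawn, N1-C7 rises to a double bond and C7-C5 drops to a double bond. The whole step is `C[C:5]#[C:7][N:1](C)[C:6](N)=O>>C[C:5](=[C:7]=[N:1]C)[C:6](N)=O`.

The partner reaction is `C[C:5]#[C:7][N:1](C)[C:6](C)=O>>C[C:5](=[C:7]=[N:1]C)[C:6](C)=O`. The one change is the group on C6: an amino group in one member, a methyl group in the other. That position is on the migrating carbon itself, the atom that gives up one bond and takes on another. Everything else is drawn alike.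

Open questions. How high is each barrier? How long are the two bonds to C6 at each saddle point? Which of them has come further? How evenly do they change? Where does each step end?

Convention for what comes next: unless something else is named, an energy here is an electronic energy at ωB97M-V/def2-TZVP on geometries from B3LYP-D3(BJ)/def2-SVP in the gas phase, and a barrier is counted from the minimum at the reactant end of the path. Computed result for the pair: from the methyl member to the amino member the barrier in electronic energy above the minimum at the reactant end of the path at ωB97M-V/def2-TZVP//B3LYP-D3(BJ)/def2-SVP in the gas phase goes up by 11.6 kcal/mol, from 63.7 kcal/mol to 75.3 kcal/mol.

Now the transition states, starting with the amino member. The optimised saddle point shows 2.28 Å for C6-C5 and 2.07 Å for N1-C6 at the transition state of the amino member. Turning to the methyl member, its saddle point has 2.16 Å for C6-C5 and 2.04 Å for C6-N1 at the transition state of the methyl member.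

For how far each bond has come I need a definition: by bond order is meant the Wiberg bond order in the IAO basis, at B3LYP-D3(BJ)/def2-SVP. In the calculation, at the transition state of the amino member, C6-C5 is less advanced than N1-C6. Likewise, at the transition state of the methyl member, C6-C5 is less advanced than C6-N1. Averaging the two bonds, the mean share of their change in bond order that the two forming and breaking bonds have made at the transition state of the methyl member, 48%, and that at the transition state of the amino member, 47%, are about the same. As for the position along the path, the transition state is central in both members.

How evenly do the two bonds change? Here the synchronicity at the transition state of the methyl member, 0.48, is larger than that at the transition state of the amino member, 0.30.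

Where does each step end? At the product side, the reaction energy in electronic energy between the minima at the two ends of the path at ωB97M-V/def2-TZVP//B3LYP-D3(BJ)/def2-SVP in the gas phase for the methyl member, -6.3 kcal/mol, is higher than that for the amino member, -8.5 kcal/mol.

A check at the geometry's own level, one member at a time. The amino member has a barrier for the amino member of 72.2 kcal/mol in electronic energy above the minimum at the reactant end of the path at B3LYP-D3(BJ)/def2-SVP in the gas phase. The methyl member has a barrier for the methyl member of 63.6 kcal/mol in electronic energy above the minimum at the reactant end of the path at B3LYP-D3(BJ)/def2-SVP in the gas phase.

Back to the forming bond, side by side: C6-C5 at the transition state of the methyl member, 2.16 Å, is shorter than that bond at the transition state of the amino member, 2.28 Å. Does that distance go along with the barrier in this pair?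

In this pair the lower barrier in electronic energy above the minimum at the reactant end of the path at ωB97M-V/def2-TZVP//B3LYP-D3(BJ)/def2-SVP in the gas phase goes with the shorter C6-C5 distance at the transition state.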